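Two bonds have to be made in `C[C:3]#[N+:4][CH2-:2].C1[CH:1]=[CH:6]1>>C[C:3]1=[N:4][CH2:2][C@@H:6]2C[C@H:1]12`: C3-C1 and C2-C6. The step drawn here, read from left to right, is a 1,3-dipolar cycloaddition of a nitrile ylide to an alkene.

What does the nitrile ylide bring? It is `C[C:3]#[N+:4][CH2-:2]`, and its reacting chain runs from C3 through N4 to C2. C3 bears a methyl group and is joined to N4 by a triple bond. N4 carries the formal positive charge. C2, a methylene end, carries the formal negative charge.

What does the alkene bring? It is `C1[CH:1]=[CH:6]1`, cyclopropene, a three-membered ring of carbon atoms. C1 and C6 are the two carbons of its double bond, and each bears one hydrogen. The third ring atom is an unlabelled methylene carbon.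

Which atoms meet? The two ends of the chain go to the two ends of the double bond: C3 meets C1, and C2 meets C6.

Does any bond break as drawn? None does. C1-C6 drops to a single bond, and the three-membered ring stays closed.

What is new in the product? It is `C[C:3]1=[N:4][CH2:2][C@@H:6]2C[C@H:1]12`, and it holds a five-membered ring of C3, N4, C2, C6 and C1, fused to the three-membered ring at C1 and C6. C3 now bears the methyl group, a double bond to N4 and the new bond to C1. C2 is a methylene carbon between N4 and C6. C1 and C6 each keep one hydrogen. The drawn product carries no formal charge.

Geometries from B3LYP-D3(BJ)/def2-SVP; on them electronic energies in the gas phase, barriers from the complex of the two partners. The two molecules first bind to a complex that lies 3.4 kcal/mol below them at M06-2X/def2-TZVP; from the separated molecules the saddle point stands at 1.3 kcal/mol: the barriers here count from the complex, where the climb starts.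

At M06-2X/def2-TZVP this step's barrier is 4.7 kcal/mol, at ωB97M-V/def2-TZVP 4.4 kcal/mol: a move by -0.3 kcal/mol. Eight of ten of the 193 steps of its class computed alike show a move between -0.3 kcal/mol and +0.5 kcal/mol, with a median of 0.0 kcal/mol: this step lies at the lower edge of that span. The class's median move, 0.0 kcal/mol, is small: what counts on a next step of this class computed alike is the allowance: the barrier at M06-2X/def2-TZVP with the median added came within 0.5 kcal/mol of the barrier at ωB97M-V/def2-TZVP in eight of ten or more of these steps. For this step the sum is 4.7 kcal/mol and the barrier at ωB97M-V/def2-TZVP 4.4 kcal/mol: 0.3 kcal/mol apart, within the allowance; with nothing added the two barriers lie 0.3 kcal/mol apart; this step is itself among the 193 steps counted.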